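How high is the barrier of the step `O=[N+]([O-])/[CH:9]=[CH:7]/[CH:4]=[CH2:3].FC(F)[CH:8]=[O:6]>>O=[N+]([O-])[C@@H:9]1[CH:7]=[CH:4][CH2:3][C@H:8](C(F)F)[O:6]1`, and which number does "the barrier" stand for?

Two new bonds have to be made, C3-C8 and C9-O6. C3 is the methylene end of the chain, and C9 is the carbon at its other end, which bears the nitro group. C8 is the carbonyl carbon that bears the difluoromethyl group, and O6 is its oxygen. C8-O6 drops to a single bond, C3-C4 drops to a single bond, C7-C9 drops to a single bond and C4-C7 rises to a double bond. The drawn product has a ring of six atoms, O6, C9, C7, C4, C3 and C8, and the one double bond in that ring is C4-C7. As drawn, from left to right, this step is a hetero-Diels-Alder reaction of a diene with a heterodienophile. The transition state in the calculation is endo, and the reacting atoms in it form a ring of six atoms.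

Two things are open. How high does this transition state stand above the starting molecules? And what happens to that height as the kind of energy changes from one term to the next?

The setting, unless another is named: electronic energy, ωB97M-V/def2-TZVP//B3LYP-D3(BJ)/def2-SVP, the gas phase, with a barrier measured from the separated molecules. The calculation finds a barrier that comes to 22.4 kcal/mol above the separated molecules, in electronic energy at ωB97M-V/def2-TZVP//B3LYP-D3(BJ)/def2-SVP in the gas phase. This bare figure is the start of the ladder.

Zero-point energy is the vibrational energy that a molecule keeps even in its lowest quantum state. With this term included, the step has a barrier that comes to 24.4 kcal/mol above the separated molecules, in electronic energy with zero-point energy at ωB97M-V/def2-TZVP//B3LYP-D3(BJ)/def2-SVP in the gas phase. At B3LYP-D3(BJ)/def2-SVP in the gas phase, electronic energy with zero-point energy in place of electronic energy raises the barrier, counted from the separated molecules, by 2.0 kcal/mol.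

Enthalpy is the next rung. The step now has a barrier that comes to 23.4 kcal/mol above the separated molecules, in enthalpy at ωB97M-V/def2-TZVP//B3LYP-D3(BJ)/def2-SVP in the gas phase.

The rung after that gives the step a barrier that comes to 38.1 kcal/mol above the separated molecules, in free energy (harmonic, 1 atm) at ωB97M-V/def2-TZVP//B3LYP-D3(BJ)/def2-SVP in the gas phase. Counted as a shift, at B3LYP-D3(BJ)/def2-SVP in the gas phase, free energy (harmonic, 1 atm) in place of electronic energy raises the barrier, counted from the separated molecules, by 15.7 kcal/mol.

The treatment of low modes is the next choice. With that treatment changed, the step has a barrier that comes to 38.7 kcal/mol above the separated molecules, in free energy (low modes after Grimme, 1 atm) at ωB97M-V/def2-TZVP//B3LYP-D3(BJ)/def2-SVP in the gas phase.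

The standard state is the last choice on the ladder. With the other standard state, the harmonic figure becomes a barrier that comes to 36.2 kcal/mol above the separated molecules, in free energy (harmonic, 1 M) at ωB97M-V/def2-TZVP//B3LYP-D3(BJ)/def2-SVP in the gas phase. The figure with treated low modes becomes a barrier that comes to 36.8 kcal/mol above the separated molecules, in free energy (low modes after Grimme, 1 M) at ωB97M-V/def2-TZVP//B3LYP-D3(BJ)/def2-SVP in the gas phase.

What remains is where the path leads. The step has a -35.0 kcal/mol reaction energy between the minima at the two ends of the path, in electronic energy at ωB97M-V/def2-TZVP//B3LYP-D3(BJ)/def2-SVP in the gas phase. The path shows a -33.6 kcal/mol reaction energy between the minima at the two ends of the path, in electronic energy at B3LYP-D3(BJ)/def2-SVP in the gas phase.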